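`CC[N:9]=[N+:5]=[N-:6].CC(C)C[C:2]#[CH:4]`

Start with the ring of five reacting atoms, N9, N5, N6, C4 and C2, and keep your eye on it for the whole hour. Here is the reaction as drawn, with those labels on the atoms: `CC[N:9]=[N+:5]=[N-:6].CC(C)C[C:2]#[CH:4]>>CC[n:9]1[n:5][n:6][cH:4][c:2]1CC(C)C`. As drawn, from left to right, this step is a 1,3-dipolar cycloaddition of an azide to an alkyne.

You can read a good deal off the drawing. Take the azide, `CC[N:9]=[N+:5]=[N-:6]`. It supplies three atoms of the ring in a chain: N9 at one end, carrying the ethyl group; N5 in the middle, with the formal plus charge; and N6 at the other end, with the formal minus charge. Now take the alkyne, `[CH:4]#[C:2]CC(C)C`. It supplies the other two atoms: C2, which carries the isobutyl group, and C4, which carries the hydrogen. C2 and C4 share the triple bond.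

Look next at the product, `CC[n:9]1[n:5][n:6][cH:4][c:2]1CC(C)C`. Two new bonds close the ring: N9-C2 joins the ethyl-bearing nitrogen to the isobutyl-bearing carbon, and N6-C4 joins the other end of the azide chain to the carbon with the hydrogen. You will see that the ethyl and isobutyl groups end up on neighbouring ring atoms. N9-N5, N5-N6 and C2-C4 stay in place as ring bonds. Every atom of the two reactants is still there in the product.

Now for the ground rules on the numbers. The setting, unless another is named: electronic energy, B3LYP-D3(BJ)/def2-SVP, the gas phase, with a barrier measured from the complex of the two partners. Likewise, by bond order is meant the Wiberg bond order in the IAO basis.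

Where do N9 and C2, and N6 and C4, stand near the start of the stretch? The point at 3% of the stretch of the path in which the bonds change has an electronic energy at B3LYP-D3(BJ)/def2-SVP in the gas phase of 13.7 kcal/mol above the complex of the two partners, with 2.46 Å for N9-C2 (bond order 0.08), 2.49 Å for N6-C4 (0.08).

Where does the transition state lie? 30% of the stretch of the path in which the bonds change lies before the transition state.

How high is it? The calculation puts the climb at a 19.9 kcal/mol barrier at B3LYP-D3(BJ)/def2-SVP in the gas phase, in electronic energy, above the complex of the two partners. Right beside it stands a 24.2 kcal/mol barrier at ωB97M-V/def2-TZVP//B3LYP-D3(BJ)/def2-SVP in the gas phase, in electronic energy, above the complex of the two partners.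

How far have the forming bonds come at the transition state? The two forming bonds have made 22% of their change in bond order at the transition state, on average: by that measure (under 40% early, over 60% late) it is early; where it lies on the way, in per cent of the stretch, is another measure. Along the path the bonds change in one stage.

Turn your eye back to N9-C2 and N6-C4 in the ring. The point at 76% of the stretch of the path in which the bonds change has an electronic energy at B3LYP-D3(BJ)/def2-SVP in the gas phase of 20.6 kcal/mol below the complex of the two partners, with 1.74 Å for N9-C2 (bond order 0.88), 1.59 Å for N6-C4 (1.03).

The path goes on beyond the point at 76% of that stretch: the energy there is still 46.4 kcal/mol above the minimum at the product end of the path. The step as a whole has a reaction energy of -67.0 kcal/mol at B3LYP-D3(BJ)/def2-SVP in the gas phase, in electronic energy, between the minima at the two ends of the path.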